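What could a forecaster see ahead of any calculation, and what had to stay hidden? The structures were visible, along with the bonds that change, while every energy and every distance stayed out of sight. The step as drawn is `C[C:6]#[N+:1][CH2-:4].C[C:7]#[C:3]C1OCCO1>>C[C:6]1=[N:1][CH2:4][C:3](C2OCCO2)=[C:7]1C`. The step drawn here, read from left to right, is a 1,3-dipolar cycloaddition of a nitrile ylide to an alkyne. Partner A is `[CH2-:4][N+:1]#[C:6]C`, which bears N1, C4 and C6, and partner B is `C[C:7]#[C:3]C1OCCO1`, which bears C3 and C7. Reading the drawing atom by atom, N1 stands between C4 and C6. C4 carries the formal negative charge, N1 carries the formal positive charge, and C6 bears a methyl group. On the other molecule, C3 and C7 are joined by the triple bond. C3 carries the acetal ring and C7 a methyl group. Two new bonds must form, C6-C7 and C4-C3. The new ring of the product has five members. How high is the climb to that ring, and how long are the new bonds at the saddle point? The drawing alone cannot say, so any answer at this stage has to be reasoned.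

The forecaster reasoned that partner A would be a high-lying, strongly nucleophilic dipole. It reasoned that the dipole would donate into the alkyne through its carbanion end. The forecaster thought the acetal would make C3 the slightly more electrophilic alkyne carbon. It expected C4-C3 to be clearly shorter than C6-C7 at the transition state. The forecaster judged that the barrier should be low because the dipole should be strongly nucleophilic and the linear alkyne should distort cheaply. It argued that counting from the complex would raise the number somewhat. The forecaster concluded that the transition state would be early, with both forming bonds still long and the alkyne only slightly bent.

Each of those claims needs a number of its own, and the first thing to ask is what shape the path has. The path has a single stage. For its height a convention has to be fixed: unless something else is named, an energy here is an electronic energy at ωB97M-V/def2-TZVP on geometries from B3LYP-D3(BJ)/def2-SVP in the gas phase and a barrier is counted from the complex of the two partners. The calculation gives a barrier of 13.2 kcal/mol at ωB97M-V/def2-TZVP//B3LYP-D3(BJ)/def2-SVP in the gas phase, in electronic energy, above the complex of the two partners. The blind forecast of 13.0 kcal/mol for the barrier in electronic energy above the complex of the two partners at ωB97M-V/def2-TZVP//B3LYP-D3(BJ)/def2-SVP in the gas phase came out 0.2 kcal/mol too low, which counts as a hit. And where does the path end? Next comes a -92.0 kcal/mol reaction energy at ωB97M-V/def2-TZVP//B3LYP-D3(BJ)/def2-SVP in the gas phase, in electronic energy, between the minima at the two ends of the path.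

What do the frontier orbitals of the separate molecules look like? Partner A has the HOMO of partner A at -5.3 eV at B3LYP-D3(BJ)/def2-SVP and the LUMO of partner A at -0.1 eV at B3LYP-D3(BJ)/def2-SVP. Partner B has the HOMO of partner B at -7.0 eV at B3LYP-D3(BJ)/def2-SVP and the LUMO of partner B at 0.9 eV at B3LYP-D3(BJ)/def2-SVP. The gap from the HOMO of partner B to the LUMO of partner A at B3LYP-D3(BJ)/def2-SVP, 6.8 eV, is larger than the gap from the HOMO of partner A to the LUMO of partner B at B3LYP-D3(BJ)/def2-SVP, 6.2 eV.

Now the geometry, one bond at a time. The optimised saddle point has C6-C7 measuring 2.48 Å at the transition state. The forecast of 2.65 Å for C6-C7 came out 0.17 Å too long. The second new bond appears there as C4-C3 measuring 2.49 Å. The forecast of 2.25 Å for C4-C3 came out 0.24 Å too short. What yardstick do these distances need? The finished ring supplies one, with C6-C7 measuring 1.49 Å at the product end of the path and C4-C3 measuring 1.51 Å.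

A distance says nothing directly about electrons, so two further quantities have to be defined. Charges are IAO charges and bond orders are Wiberg bond orders in the IAO basis, at B3LYP-D3(BJ)/def2-SVP. What happens at the carbanion end? The path starts with C4 with a charge of -0.29 e at the reactant end of the path and reaches C4 with a charge of -0.24 e at the transition state. The opposite end of the dipole runs from C6 with a charge of -0.07 e at the reactant end of the path to C6 with a charge of 0.03 e at the transition state.

How much of each new bond exists at the saddle point? The calculation has C6-C7 with a bond order of 0.19 and C4-C3 with a bond order of 0.19. The neighbouring bonds of the two molecules stand at C7-C3 with a bond order of 2.57 and C4-N1 with a bond order of 1.48. Measured against the whole change, on average the two forming bonds stand at 18% of their change in bond order. At the transition state, C4-C3 and C6-C7 are about equally far along. The blind forecast that the transition state would be early holds: the transition state is early.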